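At the reactant end of the path there are two separate molecules, and every bond is still the one drawn on the left. The step as drawn is `CC(=O)c1cccc([C:8]#[N+:9][S-:3])c1.C[CH:5]=[CH2:7]>>CC(=O)c1cccc([C:8]2=[N:9][S:3][CH2:7][C@H:5]2C)c1`.

As drawn, from left to right, this step is a 1,3-dipolar cycloaddition of a nitrile sulfide to an alkene.

The first molecule is built on a benzene ring with two substituents in a meta relation: an acetyl group and the chain that starts at C8. C8 is bound to the ring and joined by a triple bond to N9. N9 carries the formal positive charge and is bound to S3, which carries the formal negative charge. The reacting unit is thus a chain of three atoms, with carbon at one end and sulfur at the other. The second molecule is propene. Its double bond is C5-C7: C5 bears the methyl group, and C7 is the methylene end.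

Joining the two molecules takes two new bonds. C8-C5 forms between the carbon end of the chain and the alkene carbon that bears the methyl group. S3-C7 forms between the sulfur end of the chain and the methylene end. C8-N9, drawn triple on the left, is drawn double on the right, and C5-C7 drops to a single bond. N9 and S3 stay bound to each other, and the formal charges of the drawing are gone on the right. The product carries a new five-membered ring.

From here on, energies and bond orders come in. Barriers are counted from the complex of the two partners; unless something else is named they are given in electronic energy, in the gas phase, at B3LYP-D3(BJ)/def2-SVP. By bond order is meant the Wiberg bond order in the IAO basis.

Where does the transition state lie? The transition state comes at 37% of the stretch of the path in which the bonds change. Judged by how far the bond changes have come, the transition state is early. Along the path the bonds change in one stage.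

How do C8-C5 and S3-C7 stand at that saddle point? At 37% of the stretch of the path in which the bonds change the electronic energy at B3LYP-D3(BJ)/def2-SVP in the gas phase is 13.0 kcal/mol above the complex of the two partners, with C8-C5 at 2.28 Å (bond order 0.28), S3-C7 at 2.72 Å (0.26).

How high is the climb to this point? The calculation gives a barrier in electronic energy above the complex of the two partners at B3LYP-D3(BJ)/def2-SVP in the gas phase that comes to 13.0 kcal/mol. Beside it stands a barrier in electronic energy above the complex of the two partners at ωB97M-V/def2-TZVP//B3LYP-D3(BJ)/def2-SVP in the gas phase that comes to 15.7 kcal/mol.

On the product side of the barrier, how do C8-C5 and S3-C7 stand? At 98% of the stretch of the path in which the bonds change the electronic energy at B3LYP-D3(BJ)/def2-SVP in the gas phase is 25.7 kcal/mol below the complex of the two partners, with C8-C5 at 1.59 Å (bond order 0.94), S3-C7 at 2.12 Å (0.89). The point at 98% of that stretch is not the path's end: its energy stands 12.1 kcal/mol above the minimum at the product end of the path. Computed for the whole step is a reaction energy in electronic energy between the minima at the two ends of the path at B3LYP-D3(BJ)/def2-SVP in the gas phase that comes to -37.8 kcal/mol. With the geometries unchanged, a better level, ωB97M-V/def2-TZVP, gives this step a reaction energy of -47.5 kcal/mol.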